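`ClC=[C:2]=[O:6].CC(C)[C:8](C)=[C:5]=O`

From the structures alone the forecaster reasoned that the terminal carbon C8 with its two alkyl groups would be the nucleophilic end of its ketene.

The step drawn here, read from left to right, is a [2+2] cycloaddition of two ketenes to a 4-alkylidene beta-lactone (the diketene type).

Partner A is `[O:6]=[C:2]=CCl`, which bears C2 and O6, and partner B is `C[C:8](=[C:5]=O)C(C)C`, which bears C5 and C8. Partner B bears a methyl group and an isopropyl group on C8, and C5 is its carbonyl carbon. In partner A, C2 sits between O6 and the chlorine-bearing carbon. Two bonds form, C8-C2 and C5-O6. C8-C5 drops to a single bond and C2-O6 drops to a single bond. The product is drawn with a four-membered ring that keeps a carbon-carbon double bond to the chlorine-bearing carbon outside the ring.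

The forecaster reasoned that C2 would be the electrophilic site of partner A because the chlorine on the neighbouring carbon would pull electron density away. It argued that C8 should attack C2 first and that O6 should swing in later to close onto C5. The forecaster concluded that C8-C2 should be fairly short at the transition state and that C5-O6 should still be long. The forecaster judged that the transition state should be central because one bond would be advanced while the other had hardly begun. It also expected the ring to be distant from its final geometry at that point. The forecaster thought that the approach of two cumulenes would be intrinsically demanding. It reasoned that the alkyl groups on C8 would add to that cost and that forming the ring would carry a penalty of its own. It expected the pairing of an electron-rich and an electron-poor ketene to lower the cost somewhat. These terms should set the barrier above the complex of the two partners.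

The optimised saddle point has C8-C2 measuring 1.66 Å at the transition state. The forecast of 2.05 Å for C8-C2 was 0.39 Å too long. The same structure has C5-O6 measuring 2.43 Å. The forecast of 2.40 Å for C5-O6 was 0.03 Å too short, which counts as a hit. The path then arrives at C8-C2 measuring 1.52 Å at the product end of the path and C5-O6 measuring 1.39 Å.

How far have the bonds come at the saddle point? By bond order is meant the Wiberg bond order in the IAO basis, by charge the IAO charge, at B3LYP-D3(BJ)/def2-SVP. The two new bonds appear as C8-C2 with a bond order of 0.72 at the transition state and C5-O6 with a bond order of 0.13. The remaining two bonds appear as C8-C5 with a bond order of 1.14 and C2-O6 with a bond order of 1.45. On the scale of the whole path, C8-C2 has made 74% of its change in bond order, and C5-O6 has made 13% of its change in bond order. The two forming bonds have made 43% of their change in bond order on average. The blind forecast that the transition state would be central holds: the saddle point is central.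

The electrons move with the atoms. Partner B has given up 0.51 e of charge at the transition state, and partner A has taken up 0.51 e of charge at the transition state. The charge on C8 runs from -0.18 e on C8 at the reactant end of the path to -0.04 e on C8 at the transition state. The charge on O6 runs from -0.27 e on O6 at the reactant end of the path to -0.54 e on O6 at the transition state. Among the frontier orbitals, the gap from the HOMO of partner A to the LUMO of partner B at B3LYP-D3(BJ)/def2-SVP, 5.8 eV, is larger than the gap from the HOMO of partner B to the LUMO of partner A at B3LYP-D3(BJ)/def2-SVP, 3.7 eV.

The energies come next. What follows is electronic energy with zero-point energy at ωB97M-V/def2-TZVP on geometries from B3LYP-D3(BJ)/def2-SVP in the gas phase wherever nothing else is named, with each barrier counted from the complex of the two partners. The 31.9 kcal/mol of electronic energy to distort partner A, the 18.0 kcal/mol of electronic energy to distort partner B and the electronic interaction energy of -40.5 kcal/mol between them add up to the barrier of 9.4 kcal/mol in electronic energy above the separated molecules at B3LYP-D3(BJ)/def2-SVP in the gas phase. The step as a whole comes with a reaction energy of -31.5 kcal/mol in electronic energy with zero-point energy between the minima at the two ends of the path at ωB97M-V/def2-TZVP//B3LYP-D3(BJ)/def2-SVP in the gas phase. On the way there the system has to pass a 14.7 kcal/mol barrier in electronic energy with zero-point energy above the complex of the two partners at ωB97M-V/def2-TZVP//B3LYP-D3(BJ)/def2-SVP in the gas phase. The blind forecast of 26.0 kcal/mol for the barrier in electronic energy with zero-point energy above the complex of the two partners at ωB97M-V/def2-TZVP//B3LYP-D3(BJ)/def2-SVP in the gas phase was 11.3 kcal/mol too high.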